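Look at what sits on the reacting atoms before you think about anything else. In `C1CC1[N+:5](=[CH2:7])[O-:9]`, C7 is a plain methylene end bound to N5, and N5 also carries O9 and a cyclopropyl group. In `c1cncc(C[C:2]#[CH:1])c1`, C1 is the terminal alkyne carbon with its one hydrogen, and C2 carries a methylene group that leads to a pyridine ring. Bring the two partners together and you have the step: `C1CC1[N+:5](=[CH2:7])[O-:9].c1cncc(C[C:2]#[CH:1])c1>>c1cncc(C[C:2]2=[CH:1][O:9][N:5](C3CC3)[CH2:7]2)c1`.

The step drawn here, read from left to right, is a 1,3-dipolar cycloaddition of a nitrone to an alkyne.

Which bonds must change? C7-C2 forms and O9-C1 forms, so a ring of five atoms closes, and C7-N5 drops to a single bond.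

What might you predict from the structures alone? The forecaster reasoned that the methylene spacer should insulate the pyridine ring from the triple bond. That would leave an ordinary alkyne, one expected to react slowly with this partner. The forecaster expected a cost in energy for bending the linear alkyne. The forecaster judged that placing C7 on the substituted carbon C2 would be the slightly less favourable sense. The forecaster reasoned that turning the triple bond and C7-N5 into two new single bonds and one ring double bond should make the step run downhill.

Turn now to the calculation: what follows is electronic energy at ωB97M-V/def2-TZVP on geometries from B3LYP-D3(BJ)/def2-SVP in the gas phase, with each barrier counted from the separated molecules, wherever nothing else is named.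

How high is the saddle point? The calculation places it at a 12.9 kcal/mol barrier above the separated molecules, in electronic energy at ωB97M-V/def2-TZVP//B3LYP-D3(BJ)/def2-SVP in the gas phase. The blind forecast of 17.0 kcal/mol for the barrier in electronic energy above the separated molecules at ωB97M-V/def2-TZVP//B3LYP-D3(BJ)/def2-SVP in the gas phase lies 4.1 kcal/mol over the calculated value.

The next kind of energy brings in the zero-point term, and you arrive at a 14.2 kcal/mol barrier above the separated molecules, in electronic energy with zero-point energy at ωB97M-V/def2-TZVP//B3LYP-D3(BJ)/def2-SVP in the gas phase.

What is the enthalpy of activation? It is the heat that must go in, at constant pressure, to bring the reacting molecules up to the saddle point.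

For this step you get a 13.7 kcal/mol barrier above the separated molecules, in enthalpy at ωB97M-V/def2-TZVP//B3LYP-D3(BJ)/def2-SVP in the gas phase.

And the free energy? The saddle point stands at a 27.1 kcal/mol barrier above the separated molecules, in free energy (harmonic, 1 atm) at ωB97M-V/def2-TZVP//B3LYP-D3(BJ)/def2-SVP in the gas phase. Switch the treatment of the low modes and you arrive at a 28.0 kcal/mol barrier above the separated molecules, in free energy (low modes after Grimme, 1 atm) at ωB97M-V/def2-TZVP//B3LYP-D3(BJ)/def2-SVP in the gas phase. Change the standard state and the two figures become a 25.2 kcal/mol barrier above the separated molecules, in free energy (harmonic, 1 M) at ωB97M-V/def2-TZVP//B3LYP-D3(BJ)/def2-SVP in the gas phase and a 26.1 kcal/mol barrier above the separated molecules, in free energy (low modes after Grimme, 1 M) at ωB97M-V/def2-TZVP//B3LYP-D3(BJ)/def2-SVP in the gas phase.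

What happens when only the method changes? Level after level on the same structures (the saddle point and the minima on both sides, from B3LYP-D3(BJ)/def2-SVP), the barrier in electronic energy above the separated molecules in the gas phase reads 7.8 kcal/mol at B3LYP-D3(BJ)/def2-SVP, 6.9 kcal/mol at B3LYP-D3(BJ)/6-31G(d), 12.4 kcal/mol at B3LYP-D3(BJ)/def2-TZVP, 14.5 kcal/mol at M06-2X/def2-TZVP and 12.9 kcal/mol at ωB97M-V/def2-TZVP.

Start from the geometry's own level: in electronic energy in the gas phase, the change from B3LYP-D3(BJ)/def2-SVP to B3LYP-D3(BJ)/6-31G(d)//B3LYP-D3(BJ)/def2-SVP moves the barrier, counted from the separated molecules, by 0.9 kcal/mol: the two values count as about the same. Next, in electronic energy in the gas phase, the change from B3LYP-D3(BJ)/def2-SVP to B3LYP-D3(BJ)/def2-TZVP//B3LYP-D3(BJ)/def2-SVP raises the barrier, counted from the separated molecules, by 4.6 kcal/mol. Finally, in electronic energy in the gas phase, the change from B3LYP-D3(BJ)/def2-SVP to M06-2X/def2-TZVP//B3LYP-D3(BJ)/def2-SVP raises the barrier, counted from the separated molecules, by 6.7 kcal/mol.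

Where does the step lead? The path shows a -38.1 kcal/mol reaction energy between the minima at the two ends of the path, in electronic energy at B3LYP-D3(BJ)/def2-SVP in the gas phase. It also shows a -40.3 kcal/mol reaction energy between the minima at the two ends of the path, in electronic energy at ωB97M-V/def2-TZVP//B3LYP-D3(BJ)/def2-SVP in the gas phase. The two sides give a -51.5 kcal/mol reaction energy between the separate, relaxed molecules of the two sides, in electronic energy at ωB97M-V/def2-TZVP//B3LYP-D3(BJ)/def2-SVP in the gas phase. The blind forecast of -40.0 kcal/mol for the reaction energy in electronic energy between the separate, relaxed molecules of the two sides at ωB97M-V/def2-TZVP//B3LYP-D3(BJ)/def2-SVP in the gas phase lies 11.5 kcal/mol over the calculated value.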